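`C[C@:1]12[C@@H](C(F)(F)F)[C@H](C=O)[C@H:3]([CH:2]=[N:6]1)[N:9]=[N:7]2`

A methyl group stands on C1, and C1 also carries N6, N7 and a ring carbon bearing the trifluoromethyl group. C3, the other bridgehead, carries a hydrogen, C2, N9 and a ring carbon bearing the aldehyde group. The reaction as drawn is `C[C@:1]12[C@@H](C(F)(F)F)[C@H](C=O)[C@H:3]([CH:2]=[N:6]1)[N:9]=[N:7]2>>C[C:1]1=[N:6][CH:2]=[CH:3][C@@H](C=O)[C@@H]1C(F)(F)F.[N:9]#[N:7]`. Three two-atom bridges join C1 and C3 in the reactant: the azo pair N7 and N9, drawn with a double bond; the imine pair C2 and N6, also drawn with a double bond; and the pair of saturated carbons with their two substituents. Any two of these bridges, with C1 and C3, enclose a six-membered ring.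

Comparing the two sides of the arrow, the azo bridge leaves as dinitrogen, so C1-N7 and N9-C3 break. What remains is one six-membered ring made of C1, N6, C2, C3 and the two substituted carbons. Within that ring, C1-N6 rises to a double bond, C3-C2 rises to a double bond, and C2-N6 drops to a single bond. The carbon-nitrogen double bond thus ends at C1, which still bears the methyl group, and a carbon-carbon double bond now joins C2 and C3. N7-N9, drawn double in the reactant, is the triple bond of the departing dinitrogen. The two substituted carbons stand next to the reacting atoms and take part in none of these changes: each has the same substituent and the same hydrogen on both sides of the arrow, and the aldehyde group is untouched. One molecule thus gives two, and what remains to ask is how high the saddle point between them lies.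

Energies are electronic, at B3LYP-D3(BJ)/def2-SVP; the barrier is counted from the minimum at the reactant end of the path; each number in a solvent rests on single points at the gas-phase geometries and is set against the gas phase; 0.5 kcal/mol or less counts as about the same. For this loss of dinitrogen, the calculation finds a barrier of 6.1 kcal/mol in the gas phase. In acetonitrile the conductor-like model raises the barrier by 1.9 kcal/mol and SMD raises it by 2.4 kcal/mol. In toluene the conductor-like model raises the barrier by 1.0 kcal/mol and SMD raises it by 1.0 kcal/mol. Of the two solvents in the conductor-like model, acetonitrile gives the higher barrier, by 0.9 kcal/mol. By charge is meant the IAO charge. The labelled atoms as drawn are the bridgeheads C1 and C3, the imine pair C2 and N6, and the azo pair N7 and N9; at them C1-N7 and N9-C3 break, C1-N6 and C3-C2 rise to double bonds, C2-N6 drops to a single bond, and N7-N9 ends as the triple bond of dinitrogen. The labelled atoms bear about as much charge, whatever its sign, at the transition state as at the reactant end of the path. In every 100 steps computed alike whose labelled atoms bear about as much charge, signs aside, at the transition state, acetonitrile in the conductor-like model lowers the barrier in 48, raises it in 17 and leaves it about the same in 35: this step belongs to the 17 with the higher barrier; in SMD acetonitrile raises this step's barrier.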